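At the reactant end of the path stand two separate molecules, `C[C:1](F)=[C:8]=O` and `C[C:2]1=[CH:3]C1`. In the first, C1 carries a methyl group and a fluorine atom and is drawn with a double bond to C8, which in turn is drawn with a double bond to oxygen. In the second, C2 and C3 are the two doubly bonded carbons of a three-membered ring; C2 bears a methyl group, C3 a hydrogen, and a methylene group closes the ring. The product `C[C@:1]1(F)[C:8](=O)[C@H:3]2C[C@@:2]12C` holds a four-membered ring made of C1, C8, C3 and C2, fused to the three-membered ring along the bond between C2 and C3. Reading the two drawings against each other gives the list of changes. C1-C2 forms. C8-C3 forms. C1-C8 drops to a single bond, and C3-C2 drops to a single bond, while the carbonyl oxygen stays on C8. Several things remain open. Do the two new bonds close together or one after the other? Where on the path does the transition state lie, and how high is it? What does the energy do between the two ends?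

Two conventions are needed for the walk along the path. For the energies, unless something else is named, an energy here is an electronic energy at B3LYP-D3(BJ)/def2-SVP in the gas phase, and a barrier is counted from the complex of the two partners. For the bonds, the bond orders are of Wiberg's kind, in the IAO basis.

The place to look at the start is the pair of gaps between the partners, from C1 to C2 and from C8 to C3. In the calculation, at 2% of the stretch of the path in which the bonds change the electronic energy at B3LYP-D3(BJ)/def2-SVP in the gas phase is 5.4 kcal/mol above the complex of the two partners, with C1-C2 at 3.18 Å (bond order 0.01), C8-C3 at 2.38 Å (0.11).

The next thing to locate is the top of the profile. According to the computed path, the transition state lies at 18% of the stretch of the path in which the bonds change. The climb to it comes out as a barrier of 10.1 kcal/mol in electronic energy above the complex of the two partners at B3LYP-D3(BJ)/def2-SVP in the gas phase. A single-point energy on the same geometries yields a barrier of 13.5 kcal/mol in electronic energy above the complex of the two partners at ωB97M-V/def2-TZVP//B3LYP-D3(BJ)/def2-SVP in the gas phase.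

The question of sequence can now be taken up by following each new bond through its own change. As for the sequence, along the path C8-C3 changes before C1-C2. As for the form of the profile, the path runs in two stages through a single transition state, with no minimum between them.

What remains is the product end, where the four-membered ring of C1, C8, C3 and C2 is to be inspected through the same two distances and their bond orders. There, at 99% of the stretch of the path in which the bonds change the electronic energy at B3LYP-D3(BJ)/def2-SVP in the gas phase is 31.5 kcal/mol below the complex of the two partners, with C1-C2 at 1.78 Å (bond order 0.83), C8-C3 at 1.47 Å (1.04).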